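`O=c1o[cH:9][cH:2][cH:5][cH:6]1.C1CC1[CH:1]=[CH2:4]>>O=C1O[C@@H:9]2[CH:2]=[CH:5][C@H:6]1[C@@H:1](C1CC1)[CH2:4]2`

`O=c1o[cH:9][cH:2][cH:5][cH:6]1.CNC(=O)[CH:1]=[CH2:4]>>CNC(=O)[C@H:1]1[C@@H:6]2C(=O)O[C@@H:9]([CH:2]=[CH:5]2)[CH2:4]1`

Each of the two reactions drawn here, read from left to right, is a Diels-Alder reaction of a 2-pyrone with an alkene.

Same in both: the partner is the pyrone, a six-membered ring with one ring oxygen and a carbonyl carbon beside it. Going round from that oxygen, the ring carbons run C9, C2, C5, C6, and C6 closes back onto the carbonyl carbon. Each alkene has a terminal methylene, C4, double-bonded to C1. Two bonds form in both reactions: C6-C1 and C9-C4. No bond is drawn as breaking. C1-C4 drops to a single bond, C2-C9 and C6-C5 each drop to a single bond, and C5-C2 rises to a double bond. The one change is the group on C1, an atom that gains a bond. In the cyclopropyl member, C1 carries a three-membered carbon ring, attached through one ring carbon. In the methylcarbamoyl member, C1 carries an amide carbonyl carbon, whose nitrogen bears a methyl group and a hydrogen. C4 carries no group in either. Each product is a bridged bicyclic lactone: bridgeheads C9 and C6 are linked by the ester bridge, by C5-C2 and by C1-C4, with each member's group on C1, next to bridgehead C6.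

One set of geometries, from the gas phase, serves both media; the numbers compared are electronic energies at B3LYP-D3(BJ)/def2-SVP; the zero of both barriers is the separated molecules; gaps of 1.0 kcal/mol or less are left uncalled.

The cyclopropyl member's barrier stands at 16.4 kcal/mol and the methylcarbamoyl member's at 11.1 kcal/mol in the gas phase, a gap of 5.3 kcal/mol with the methylcarbamoyl member as the lower.

In a conductor-like polarizable continuum model of acetonitrile, the cyclopropyl member has a barrier of 16.5 kcal/mol and the methylcarbamoyl member one of 12.7 kcal/mol: the two lie 3.8 kcal/mol apart, and the methylcarbamoyl member has the lower barrier.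

Going from the gas phase to the conductor-like model of acetonitrile, the barrier of the cyclopropyl member moves by +0.1 kcal/mol, that of the methylcarbamoyl member by +1.6 kcal/mol; the gap between the two, counted as the methylcarbamoyl member's barrier less the cyclopropyl member's, changes from -5.3 kcal/mol to -3.8 kcal/mol, by 1.5 kcal/mol.

Across 183 counted pairs of 132 reactions in this class, the same change of medium moves a barrier by 0.6 kcal/mol in the median and a pair's gap by 0.6 kcal/mol, sizes without sign; eight of ten gaps move by 1.2 kcal/mol or less; 132 of the pairs have a gap that is called in the gas phase: in the conductor-like model of acetonitrile the order is kept in 114 of these, turned round in none and too close to call in 18; this pair is among those counted.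

When a further pair of the class is taken up, the gap in the gas phase carries over to the conductor-like model of acetonitrile as it is, within 1.2 kcal/mol in eight cases of ten; the barriers themselves move no further in this class: 0.6 kcal/mol in the median against 0.6 kcal/mol; these numbers leave aside how near the continuum model comes to the truth.

Worked on this pair: a move of 1.5 kcal/mol, beyond the allowance of 1.2 kcal/mol; the pair's order holds: the methylcarbamoyl member has the lower barrier in the gas phase and in the conductor-like model of acetonitrile.

How often such an estimate holds was counted on some computed cases of the class; for further cases it may hold less often.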